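`O=c1o[cH:5][cH:8][cH:9][c:2]1Cl.[CH:7]#[CH:3]>>O=C1O[C@@H:5]2[CH:8]=[CH:9][C@@:2]1(Cl)[CH:7]=[CH:3]2`

`O=c1o[cH:5][cH:8][cH:9][c:2]1Cl.CC(C)(C)[C:3]#[CH:7]>>CC(C)(C)[C:3]1=[CH:7][C@@:2]2(Cl)C(=O)O[C@@H:5]1[CH:8]=[CH:9]2`

Read from left to right, both reactions drawn here are of one class: each is a Diels-Alder reaction of a 2-pyrone with an alkyne.

The hydrogen member and the tert-butyl member share one diene, a chlorinated pyrone: a six-membered unsaturated lactone ring. Its ring oxygen is bonded to the carbonyl carbon on one side and to C5 on the other. The carbonyl carbon is bonded to C2, which bears the chlorine, and C9 and C8 complete the ring between C2 and C5. The partner is an alkyne with the ends C7 and C3: ethyne in the hydrogen member, a terminal alkyne in the tert-butyl member. In both reactions two bonds form, C2-C7 and C5-C3, and no bond breaks. C7-C3 is drawn triple in the alkyne and double in the product. C9-C8 rises to a double bond, and C2-C9 and C8-C5 each drop to a single bond. The one group that is changed sits on C3, an atom that gains a bond: hydrogen in the hydrogen member, tert-butyl in the tert-butyl member. C7 carries hydrogen in both. Each product is a bridged bicyclic lactone with bridgeheads C2 and C5 and the chlorine on C2. The bridges are the C7-C3 alkene, the C9-C8 alkene and the lactone unit.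

Electronic energy and the gas phase hold for every barrier here; no lower barrier is named where the two lie within 1.0 kcal/mol; the zero of both barriers is the separated molecules; both levels are asked on one set of geometries, optimised at B3LYP-D3(BJ)/def2-SVP.

The barriers at B3LYP/def2-SVP are 25.2 kcal/mol for the hydrogen member and 29.2 kcal/mol for the tert-butyl member, a gap of 4.0 kcal/mol with the hydrogen member as the lower.

For the hydrogen member the barrier at B3LYP-D3(BJ)/def2-SVP is 17.9 kcal/mol, for the tert-butyl member it is 18.2 kcal/mol, a gap of 0.3 kcal/mol: too close to call.

The hydrogen member's barrier moves by -7.3 kcal/mol from B3LYP/def2-SVP to B3LYP-D3(BJ)/def2-SVP, the tert-butyl member's by -11.0 kcal/mol: the gap (the tert-butyl member's barrier less the hydrogen member's) goes from +4.0 kcal/mol to +0.3 kcal/mol and so moves by 3.7 kcal/mol.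

Across 533 counted pairs of 315 reactions in this class, barriers move by 9.3 kcal/mol in the median, gaps by 0.9 kcal/mol, each taken without its sign; in eight of ten pairs the gap moves by 2.0 kcal/mol at most; counted over the 329 pairs whose gap is called at B3LYP/def2-SVP: the same order at B3LYP-D3(BJ)/def2-SVP in 238, the other order in 6, too close to call in 85; this pair is among those counted.

Turning to a further pair of the class, the gap at B3LYP-D3(BJ)/def2-SVP is usually found within 2.0 kcal/mol of the gap at B3LYP/def2-SVP; a barrier by itself moves by 9.3 kcal/mol in the median, at least twice as far as a gap (0.9 kcal/mol); these numbers are on the change of level alone, not on how true either level is.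

For this pair the gap's move is 3.7 kcal/mol: beyond the 2.0 kcal/mol of eight in ten; the order of the two is called at B3LYP/def2-SVP and too close to call at B3LYP-D3(BJ)/def2-SVP.

How often such an estimate holds was counted on some computed cases of the class; for further cases it may hold less often.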